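`C[Si:3](C)(C)[CH2:5][C:6](C1CC1)=[O:7]>>C[Si:3](C)(C)[O:7][C:6](C1CC1)=[CH2:5]`

`C[Si:3](C)(C)[CH2:5][C:6](CC#N)=[O:7]>>C[Si:3](C)(C)[O:7][C:6](CC#N)=[CH2:5]`

Read from left to right, both reactions drawn here are of one class: each is a 1,3-shift of a silyl group from carbon to oxygen.

Same in the cyclopropyl member and the cyanomethyl member: a trimethylsilyl group sits on the methylene carbon C5, and C5 is bonded to the carbonyl carbon C6, which carries O7, so each reactant is an alpha-silyl ketone. In both, the Si3-O7 bond forms and the Si3-C5 bond breaks, while the three methyl groups on Si3 stay untouched. In the same step C5-C6 rises to a double bond and C6-O7 drops to a single bond. The one difference is the group on C6. C6 neither gains nor loses a neighbour; it is directly bonded to both C5 and O7, the two atoms that exchange their bond to silicon. In the cyclopropyl member that group is a three-membered carbon ring, attached through one ring carbon. In the cyanomethyl member it is a methylene carbon bearing a cyano group. Neither group has a bond that changes as drawn. The products are silyl enol ethers: trimethylsilyl on O7, a terminal methylene at C5, and the cyclopropyl or cyanomethyl group still on C6.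

The level B3LYP-D3(BJ)/def2-SVP and the gas phase apply to every barrier here; two barriers that lie 1.0 kcal/mol or less apart count as too close to call; both members' barriers are counted from the reactant at its lowest located minimum; no structure is optimised anew for the other kind of energy: geometries and harmonic frequencies are those of B3LYP-D3(BJ)/def2-SVP; the zero-point-corrected energy is the electronic energy plus the zero-point energy of the harmonic vibrations. In electronic energy the calculation gives 34.1 kcal/mol for the cyclopropyl member and 37.6 kcal/mol for the cyanomethyl member; the cyclopropyl member's is the lower by 3.5 kcal/mol. In the zero-point-corrected energy one finds a barrier of 33.2 kcal/mol for the cyclopropyl member and of 36.5 kcal/mol for the cyanomethyl member; between the two lies a gap of 3.3 kcal/mol, the cyclopropyl member being the lower. From electronic energy to the zero-point-corrected energy the cyclopropyl member's barrier moves by -0.9 kcal/mol and the cyanomethyl member's by -1.1 kcal/mol: the gap (the cyanomethyl member's barrier less the cyclopropyl member's) goes from +3.5 kcal/mol to +3.3 kcal/mol and so moves by 0.2 kcal/mol. Among 196 counted pairs that 185 reactions of the class form, the median size of a barrier's move is 0.9 kcal/mol, that of a gap's move 0.2 kcal/mol; 0.3 kcal/mol or less is the move of eight gaps in ten; the order that is called in electronic energy, in 127 pairs, stands in the zero-point-corrected energy in 122, is turned round in none and is too close to call in 5; the count takes in this pair too. For a further pair of this class, the estimate of the gap in the zero-point-corrected energy is the gap in electronic energy, to within 0.3 kcal/mol in eight cases of ten; a barrier by itself moves by 0.9 kcal/mol in the median, at least twice as far as a gap (0.2 kcal/mol); the 0.3 kcal/mol comes from the spread of the gaps' moves and says nothing of the error of the harmonic treatment. For this pair the gap's move is 0.2 kcal/mol: within the 0.3 kcal/mol that covers eight cases of ten; the order of the two holds, with the cyclopropyl member the lower in electronic energy as in the zero-point-corrected energy.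

How often such an estimate holds was counted on some computed cases of the class; for further cases it may hold less often.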